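The forecaster could see the structures of the two molecules, the bonds that change, the level and the medium, and it could see no number of the calculation. The step as drawn is `COC(=O)[c:3]1[n:11][cH:2][cH:6][n:7][n:4]1.C[Se][CH:10]=[CH2:9]>>COC(=O)[C@:3]12[N:11]=[CH:2][C@H:6]([N:7]=[N:4]1)[C@H:10]([Se]C)[CH2:9]2`. The step drawn here, read from left to right, is a Diels-Alder reaction of an azine with an alkene. Partner A is `COC(=O)[c:3]1[n:11][cH:2][cH:6][n:7][n:4]1`, which bears C2, C3, N4, C6, N7 and N11, and partner B is `[CH2:9]=[CH:10][Se]C`, which bears C9 and C10.

Start with what the drawing gives. Partner A is a six-membered ring with three ring nitrogens and one ester group. The ester group stands on C3, and C3 sits between N4 and N11. Partner B is a small alkene with a methylseleno group on C10, which leaves C9 as the bare methylene end. Two bonds form, C3-C9 and C6-C10, so the two alkene carbons bridge opposite corners of the ring. In the drawn product, N4-N7 rises to a double bond, N11-C2 rises to a double bond and C9-C10 drops to a single bond.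

Now the forecast, which came from those drawings alone. The forecaster reasoned that C3 should be the most electrophilic ring carbon because it carries the ester group and sits between two ring nitrogens. It reasoned that the lone pair on selenium would make C9 the nucleophilic end of the alkene. From this one would expect C9 to reach C3 first, with C3-C9 the shorter of the two bonds at the transition state. C6-C10 should then trail it by a clear margin, and the forecaster expected that gap in length to be considerable. On the height of the climb, the forecaster argued that the selenium donor and the ester group would narrow the gap between the filled and the empty orbital. It expected the disruption of the ring to work against that. The forecaster concluded that the barrier from the complex should still be a favourable one. The forecaster judged that the transition state should be central on average, neither early nor late.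

Turning to the two new bonds at the saddle point, the optimised structure has a C3-C9 distance of 2.03 Å at the transition state, and the forecast of 2.15 Å for C3-C9 came out 0.12 Å too long, which counts as a hit. The other new bond shows a C6-C10 distance of 2.22 Å; the forecast of 2.55 Å for C6-C10 came out 0.33 Å too long. For scale, the finished bonds stand at a C3-C9 distance of 1.55 Å at the product end of the path and a C6-C10 distance of 1.57 Å.

To put energies on the climb, energies are given in electronic energy at ωB97M-V/def2-TZVP//B3LYP-D3(BJ)/def2-SVP in the gas phase, unless something else is named, and a barrier is counted from the complex of the two partners. Keeping the structures of the saddle point and of the minima on both sides as B3LYP-D3(BJ)/def2-SVP gave them, the barrier in electronic energy above the complex of the two partners in the gas phase is 22.9 kcal/mol at B3LYP-D3(BJ)/def2-SVP, 23.9 kcal/mol at M06-2X/def2-TZVP, 19.5 kcal/mol at PBE0-D3(BJ)/def2-TZVP, 25.4 kcal/mol at ωB97X-D/def2-SVP and 24.2 kcal/mol at ωB97M-V/def2-TZVP. The blind forecast of 17.0 kcal/mol for the barrier in electronic energy above the complex of the two partners at ωB97M-V/def2-TZVP//B3LYP-D3(BJ)/def2-SVP in the gas phase came out 7.2 kcal/mol too low.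

Two more energies help a chemist see where that climb is spent. On the cost of bending the molecules into shape, the electronic distortion energy of partner A at B3LYP-D3(BJ)/def2-SVP in the gas phase, 26.2 kcal/mol, is larger than that of partner B, 12.0 kcal/mol. Set against that cost stands an electronic interaction energy of -24.7 kcal/mol between the two distorted partners at the transition state at B3LYP-D3(BJ)/def2-SVP in the gas phase. The step as a whole comes with a reaction energy of -15.2 kcal/mol in electronic energy between the minima at the two ends of the path at ωB97M-V/def2-TZVP//B3LYP-D3(BJ)/def2-SVP in the gas phase.

That leaves the look of the saddle point itself. Charges are IAO charges and bond orders are Wiberg bond orders in the IAO basis, at B3LYP-D3(BJ)/def2-SVP. The new bonds show a C3-C9 bond order of 0.46 at the transition state and a C6-C10 bond order of 0.36. The ring bonds around C3 show an N4-N7 bond order of 1.66, a C3-N4 bond order of 1.15 and a C3-N11 bond order of 1.21, and the alkene bond shows a C9-C10 bond order of 1.42. C3-C9 has covered 48% of the way to its product bond order, and C6-C10 has covered 38% of the way to its product bond order. Along the path the bonds change in one stage, with a synchronicity of 0.88 at the transition state. On average the two forming bonds stand at 43% of their change in bond order at the transition state. The blind forecast that the transition state would be central holds: the saddle point is central.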